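In `O=[c:5]1[o:8][n:1][c:3]([CH2:9]CCc2ccccc2)[o:6]1>>O=[C:5]=[O:8].c1ccc(CC[CH2:9][N:1]=[C:3]=[O:6])cc1` you have one bond to make, C9-N1, and three to break, C9-C3, N1-O8 and C5-O6. The step drawn here, read from left to right, is a loss of carbon dioxide from a dioxazolone to an isocyanate (the Lossen type).

Start with the reactant. What do you see in it? A five-membered ring made of C5, O8, N1, C3 and O6. C5 is the carbonyl carbon of that ring: it bears an exocyclic oxygen by a double bond and has single bonds to O8 and O6. O8 links C5 to N1, and O6 links C5 to C3. N1 carries a double bond to C3 and has no substituent of its own. What sits on C3 beyond the ring? A chain of three methylene groups, attached through C9, with a phenyl ring at its end.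

Now go through the changes. Where does the ring open? In two places: N1-O8 breaks, and C5-O6 breaks. What happens to the chain? C9-C3 breaks and C9-N1 forms, so the chain leaves C3 and stands on N1. The phenyl ring and the two other methylene groups keep all their bonds.

How many molecules do you have at the end? Two. In carbon dioxide, O8-C5 rises to a double bond, and C5 bears only O8 and the exocyclic oxygen. In the isocyanate, C3-O6 rises to a double bond, and N1 bears C9 and a double bond to C3.

On geometries from B3LYP-D3(BJ)/def2-SVP throughout: electronic energies in the gas phase, with barriers from the reactant at its lowest located minimum. From B3LYP/def2-SVP to B3LYP-D3(BJ)/def2-SVP this step's barrier goes from 39.3 kcal/mol to 38.7 kcal/mol: by -0.6 kcal/mol. In its class, 213 steps computed alike, the same change comes to -0.3 kcal/mol in the median and to between -0.6 kcal/mol and -0.2 kcal/mol in eight of ten: this step lies at the lower edge of that span. Between B3LYP/def2-SVP and B3LYP-D3(BJ)/def2-SVP the class's median move is small, -0.3 kcal/mol: on a next step of this class computed alike it is the allowance that counts: 0.3 kcal/mol around the barrier at B3LYP/def2-SVP with the median added, as in eight of ten or more of these steps. On this step itself 39.3 kcal/mol with the median added gives 39.0 kcal/mol, 0.3 kcal/mol from the 38.7 kcal/mol at B3LYP-D3(BJ)/def2-SVP: within that allowance; taken as it is, the barrier at B3LYP/def2-SVP misses that at B3LYP-D3(BJ)/def2-SVP by 0.6 kcal/mol; this step is one of the 213 steps counted.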